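`Cc1c(O)[o+][c-:5][n:1]1[CH:8]=O`

On the five-membered ring of the reactant a formyl group sits on N1, and right next to it stands C5, the ring carbon with the formal negative charge: `Cc1c(O)[o+][c-:5][n:1]1[CH:8]=O>>Cc1c(O)o[c:5]([CH:8]=O)[n:1]1`. A carbon-carbon bond forms and a carbon-nitrogen bond breaks: this step and the other members of its class, steps that start from one molecule, taken from a public data set and computed anew, share this pattern of bonds. The sorting looks at the changing bonds and at which of them share an atom, at nothing beyond in the molecule; the members hold up to 10 non-hydrogen atoms.

The ring of `Cc1c(O)[o+][c-:5][n:1]1[CH:8]=O` is made up of three carbons, one nitrogen and one oxygen. The ring oxygen carries the formal positive charge and is bonded to C5 on one side and to the carbon with the hydroxy group on the other. C5 lies between that oxygen and N1, and it bears neither a hydrogen nor a substituent. Besides C8, N1 is bonded to C5 and to the ring carbon with the methyl group. C8 is the formyl carbon, with one hydrogen and a double bond to oxygen. In this step C5-C8 forms and C8-N1 breaks, and as C5 and N1 are directly bonded, C8 passes from one ring atom to its neighbour. What is new in the product `Cc1[n:1][c:5]([CH:8]=O)oc1O` is the formyl group on C5, held by the new bond, a N1 left with its two ring bonds, and a ring with the formal charges gone.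

On geometries from B3LYP-D3(BJ)/def2-SVP throughout: electronic energies in the gas phase, with barriers from the minimum at the reactant end of the path. This step's barrier reads 32.7 kcal/mol at B3LYP-D3(BJ)/def2-SVP and 32.3 kcal/mol at ωB97M-V/def2-TZVP, a move by -0.4 kcal/mol. That move has a median of +0.3 kcal/mol in its class (155 steps computed alike) and runs from -5.1 kcal/mol to +6.3 kcal/mol in eight of ten: this step lies inside that span. The class's median move is small, +0.3 kcal/mol, so it is the allowance that counts; what carries over to a next step computed alike is the barrier at B3LYP-D3(BJ)/def2-SVP plus the class's median, with an allowance of 6.0 kcal/mol, as an estimate of the barrier at ωB97M-V/def2-TZVP: in the class itself that held for eight of ten or more of the steps. Left as it stands, this step's 32.7 kcal/mol at B3LYP-D3(BJ)/def2-SVP lies 0.4 kcal/mol from its barrier at ωB97M-V/def2-TZVP; the sum with the median, 33.0 kcal/mol, is 0.7 kcal/mol off, within the allowance; for this one step adding the median widens the miss. The 155 steps counted include this step.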